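What happens between the atoms when this nitrile sulfide meets this alkyne, and how high is its barrier?

Let us begin with the groups on the reacting atoms, as the drawing gives them: `COC(=O)C[C:5]#[N+:8][S-:6].C[C:1]#[C:7]C(F)(F)F>>COC(=O)C[c:5]1[n:8][s:6][c:1](C)[c:7]1C(F)(F)F`.

As drawn, from left to right, this step is a 1,3-dipolar cycloaddition of a nitrile sulfide to an alkyne.

Take the left-hand molecule. It starts at a methyl ester, and one methylene carbon links the ester group to C5. That methylene is the one substituent on C5, whose other bond is the triple bond to N8. N8 carries a formal positive charge and has S6 as its second neighbour. S6 carries a formal negative charge and ends the molecule. The reacting part is therefore a run of three atoms, with a carbon at one end and a sulfur at the other.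

The right-hand molecule is an alkyne with the triple bond C7-C1. C1 bears a methyl group and C7 bears a trifluoromethyl group, and neither of these carbons bears a hydrogen. The two ends of the triple bond carry different groups.

Now the changes. The two ends of the run each find a partner on the alkyne: C5-C7 forms and S6-C1 forms. Two bonds form, and none breaks. The carbon with the ester chain is joined to the carbon with the trifluoromethyl group, and the sulfur is joined to the carbon with the methyl group. C5-N8 and C7-C1 are both triple bonds on the left, and neither is a triple bond on the right.

New in the product is a five-membered ring of three carbons, one nitrogen and one sulfur. In it, C5 bears the ester chain, C7 the trifluoromethyl group and C1 the methyl group, and N8 and S6 carry no formal charge.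

Counted from the separated molecules; in this class two molecules meet at the saddle point; all at B3LYP-D3(BJ)/def2-SVP, geometries and harmonic frequencies too, as ideal gases at 298.15 K and 1 atm each. Added here are the changes in zero-point energy and thermal enthalpy and the entropy term, which is minus the temperature times the change in entropy. A correction of +13.2 kcal/mol leads from 3.2 kcal/mol in electronic energy to 16.4 kcal/mol in free energy. By itself the entropy term is +12.8 kcal/mol: two molecules that moved freely are one unit at the saddle point, and that motion is now vibration. Four in five of 337 counted reactions of the class show a correction from +10.6 kcal/mol to +13.8 kcal/mol, median +12.0 kcal/mol; here it lies inside that range. Adding 12.0 kcal/mol to the electronic barrier of each of these reactions gave the one in free energy to within 1.8 kcal/mol in at least four cases in five: the margin to keep. For this reaction the sum is 15.2 kcal/mol, the computed barrier 16.4 kcal/mol: a gap of 1.2 kcal/mol, inside the margin.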